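Which bonds change in this step?

`[Rh+2:3]<-1<-2<-3<-4([O:2]C(=[O:4])C(C)(C)C)(<-[c]5([c]1([c]4([c]2(C)[c-]35C)C)C)C)<-[n:1]1c(cc(-c2ccsc2)cc1-c1[cH:5]cncc1)-c1ccsc1>>[Rh+2:3]<-1<-2<-3<-45(<-[n:1]6c(-c7ccsc7)cc(cc6-c6ccnc[c:5]65)-c5cscc5)(<-[c-]5(C)[c]1(C)[c]2(C)[c]3(C)[c]54C)<-[O:2]=C(C(C)(C)C)[OH:4]`

As drawn, Rh3-C5 and H5-O4 form, and C5-H5 breaks. The step is a carbon-hydrogen cleavage at rhodium in which a bound carboxylate takes the hydrogen. In the starting complex Rh3 holds pentamethylcyclopentadienyl and pivalate. O2 is the pivalate oxygen on the metal, and O4 is the other pivalate oxygen. N1 also sits on Rh3; its pyridine ring carries thienyl groups and another pyridine ring, which holds C5 and H5. The drawing omits it, but at the start C5 is in contact with Rh3. Both energies and geometries are those of a neural network potential named OrbMol v2.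

Given the drawing, the type of step and a note on the start, and no number, the forecaster reasoned that O4 was well placed to reach H5, and that the contact between C5 and Rh3 had already paid much of the cost of getting into position. The forecaster then judged the pyridine ring bearing C5 to be electron-poor, which made H5 relatively acidic and promised a strong Rh3-C5 bond, and with help from the cationic metal this pointed to a concerted, fairly easy proton transfer. Against that, the forecaster weighed the thienyl group beside N1, which crowded the methylated ring and resisted the flattening the new metallacycle needed, and the further congestion from the pivalate, and settled on a modest barrier. For the energy change, it set the strong aryl-rhodium bond and the acid staying on through its carbonyl oxygen against the lost rhodium-oxygen bond of an anionic carboxylate and the strain of the metallacycle, and judged the step slightly downhill. At the saddle it pictured a late-looking, shared-proton structure, with Rh3-C5 almost finished and the proton roughly midway between C5 and O4.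

Now for the calculation. OrbMol v2 was fitted to ωB97M-V/def2-TZVPD, and a small network trained at that level on similar steps corrected its electronic energies. The system is a singly charged cation, treated without a counterion. Counting starts at the starting form, in gas-phase electronic energy. The path begins with a climb of 7.6 kcal/mol to the saddle point. The barrier comes from a single starting conformer. The barrier counts from the form with one free carboxylate arm, not from the chelate. The guess of 14.0 kcal/mol for the barrier proved 6.4 kcal/mol too high. The electronic energies contain no zero-point energy, and a hydrogen moves in this step.

The second minimum sits 8.8 kcal/mol below the first. The same saddle point sets a return barrier of 16.4 kcal/mol. For the end minus the start the forecast came to -2.0 kcal/mol, 6.8 kcal/mol too high.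

Turn next to the geometry. At the top of the barrier Rh3-C5 is 2.20 Å; it is 2.64 Å in the starting form and 2.01 Å in the final form. For Rh3-C5 at the saddle the guess, 2.20 Å, equals what was computed. C5-H5 is 1.08 Å in the starting form and 1.30 Å at the top of the barrier. On C5-H5 in the transition structure the forecaster gave 1.37 Å, which is 0.07 Å too long. H5-O4 is 1.32 Å at the top of the barrier and 0.98 Å in the final form. The angle C5-H5-O4 measures 169° at the top of the barrier. Rh3-O2 is 2.06 Å in the starting form, 2.12 Å at the top of the barrier and 2.19 Å in the final form. Rh3-N1 reads 2.18 Å at the top of the barrier, against 2.17 Å in the starting form and 2.17 Å in the final form. The angle O2-Rh3-C5 is 95° at the top of the barrier. The angle N1-Rh3-C5 moves from 77° at the top of the barrier to 79° in the final form.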